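`CO[C@H:5]1[C:8](=O)[CH:6]=[C:9]1Cc1ccccc1`

The four-membered ring of the starting ketone carries a methoxy group on the saturated carbon C5 and a benzyl group on the alkene carbon C9. The carbonyl carbon C8 is joined to C5 on one side and to the alkene carbon C6 on the other, and C6 bears only a hydrogen. The reaction as drawn is `CO[C@H:5]1[C:8](=O)[CH:6]=[C:9]1Cc1ccccc1>>CO/[CH:5]=[C:9](/Cc1ccccc1)[CH:6]=[C:8]=O`.

As drawn, from left to right, this step is an electrocyclic ring opening of a cyclobutenone to a vinylketene.

One bond breaks, C8-C5. C9-C5 rises to a double bond, C8-C6 rises to a double bond, and C6-C9 drops to a single bond. The methoxy and benzyl groups stay on their carbons, and the ring is gone.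

From the structures alone, the forecaster reasoned that the methoxy group on C5 would help the opening, since its oxygen lone pair could mix into the breaking bond. The benzyl group on C9 was expected to stay a mild spectator. The forecaster judged that the barrier should fall below that of an unsubstituted ring. It argued that opening the ring should roughly pay for forming a ketene and losing a carbonyl (the latter a mistake, since the ketene keeps that carbonyl), and that the product should lie slightly above the reactant.

One saddle point can be quoted as several barriers, all correct, and anyone reading the result needs to know which one is meant. Here, barriers are counted from the reactant at its lowest located minimum; unless something else is named they are given in electronic energy, in the gas phase, at ωB97M-V/def2-TZVP//B3LYP-D3(BJ)/def2-SVP. On that footing the ring opening needs a barrier in electronic energy above the reactant at its lowest located minimum at ωB97M-V/def2-TZVP//B3LYP-D3(BJ)/def2-SVP in the gas phase that comes to 38.5 kcal/mol.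

The blind forecast of 27.0 kcal/mol for the barrier in electronic energy above the reactant at its lowest located minimum at ωB97M-V/def2-TZVP//B3LYP-D3(BJ)/def2-SVP in the gas phase was 11.5 kcal/mol too low.

The same saddle point can also be priced with other methods, leaving every structure untouched. Keeping the structures of the saddle point and of the minima on both sides as B3LYP-D3(BJ)/def2-SVP gave them, the barrier in electronic energy above the reactant at its lowest located minimum in the gas phase is 36.4 kcal/mol at B3LYP-D3(BJ)/def2-SVP, 34.1 kcal/mol at B3LYP-D3(BJ)/def2-TZVP, 41.4 kcal/mol at ωB97X-D/def2-SVP, 39.3 kcal/mol at ωB97X-D/def2-TZVP and 38.5 kcal/mol at ωB97M-V/def2-TZVP. Each of those figures can then be held against the level that produced the structures. Changing the basis set alone, going from B3LYP-D3(BJ)/def2-SVP to B3LYP-D3(BJ)/def2-TZVP//B3LYP-D3(BJ)/def2-SVP, in electronic energy in the gas phase, lowers the barrier, counted from the reactant at its lowest located minimum, by 2.2 kcal/mol. Changing the method alone, going from B3LYP-D3(BJ)/def2-SVP to ωB97X-D/def2-SVP//B3LYP-D3(BJ)/def2-SVP, in electronic energy in the gas phase, raises the barrier, counted from the reactant at its lowest located minimum, by 5.0 kcal/mol. Changing method and basis set both, going from B3LYP-D3(BJ)/def2-SVP to ωB97X-D/def2-TZVP//B3LYP-D3(BJ)/def2-SVP, in electronic energy in the gas phase, raises the barrier, counted from the reactant at its lowest located minimum, by 3.0 kcal/mol.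

That leaves the question of where the step leads, once the ketene has formed. The path ends at a reaction energy of -4.9 kcal/mol in electronic energy between the minima at the two ends of the path at ωB97M-V/def2-TZVP//B3LYP-D3(BJ)/def2-SVP in the gas phase. The geometry's own level gives a reaction energy of -9.0 kcal/mol in electronic energy between the minima at the two ends of the path at B3LYP-D3(BJ)/def2-SVP in the gas phase. The two sides also show a reaction energy of -2.6 kcal/mol in electronic energy between the separate, relaxed molecules of the two sides at ωB97M-V/def2-TZVP//B3LYP-D3(BJ)/def2-SVP in the gas phase.

The blind forecast of 2.0 kcal/mol for the reaction energy in electronic energy between the separate, relaxed molecules of the two sides at ωB97M-V/def2-TZVP//B3LYP-D3(BJ)/def2-SVP in the gas phase was 4.6 kcal/mol too high.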